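`COc1ccc([C:9](=O)[O:7]/[C:5](C)=[N:8]/C)cc1`

The two bonds to watch are N8-C9, to be made, and O7-C9, to be broken, in `COc1ccc([C:9](=O)[O:7]/[C:5](C)=[N:8]/C)cc1>>COc1ccc([C:9](=O)[N:8](C)[C:5](C)=[O:7])cc1`. As drawn, from left to right, this step is a Mumm rearrangement.

Reactant, atom by atom. A benzene ring carries two para substituents: a methoxy group and the carbonyl carbon C9. C9 bears the ring, its own unlabelled carbonyl oxygen and O7. O7 links on to C5, so this one oxygen joins C9 and C5. C5 bears a methyl group and is double-bonded to N8, and N8 bears a methyl group of its own. The double bond is drawn with O7 and the methyl group on N8 trans across C5-N8. Along the chain, N8 stands three bonds from C9, by way of C5 and O7. Neither side of the arrow has a formal charge. One molecule goes in and one comes out, with the same atoms, so this is an isomerisation.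

The bond changes, then. C9 exchanges O7 for N8 as its partner: N8-C9 forms and O7-C9 breaks. C5-O7 rises to a double bond and C5-N8 drops to a single bond. The methoxy group, the benzene ring and the two methyl groups stay as drawn. In the product, N8 bears three carbons: its methyl group, C5 and C9. C5 is now a carbonyl carbon with O7 as its oxygen, and C9 keeps its ring and its carbonyl oxygen.

Electronic energies in the gas phase, barriers from the reactant at its lowest located minimum; both levels on geometries from B3LYP-D3(BJ)/def2-SVP. 21.9 kcal/mol at B3LYP-D3(BJ)/def2-SVP, 21.4 kcal/mol at B3LYP-D3(BJ)/def2-TZVP: this step's barrier moves by -0.5 kcal/mol between the two. Its class, 39 steps computed alike, has a median of 0.0 kcal/mol for that change, with eight of ten from -0.5 kcal/mol to +0.5 kcal/mol: this step lies at the lower edge of that span. The class's median move, 0.0 kcal/mol, is small: what counts on a next step of this class computed alike is the allowance: the barrier at B3LYP-D3(BJ)/def2-SVP with the median added came within 0.5 kcal/mol of the barrier at B3LYP-D3(BJ)/def2-TZVP in eight of ten or more of these steps. On this step itself 21.9 kcal/mol with the median added gives 21.9 kcal/mol, 0.5 kcal/mol from the 21.4 kcal/mol at B3LYP-D3(BJ)/def2-TZVP: within that allowance.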